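`C[C:9](Cl)=[C:2]=O.CC(C)C=[C:1]=[O:7]`

Start with what sits on the reacting atoms. In the first molecule, C9 carries a methyl group and a chlorine atom and is double-bonded to C2, which in turn is double-bonded to its own oxygen. In the second molecule, C1 is double-bonded to O7 on one side and, on the other side, to a carbon that bears one hydrogen and an isopropyl group. The reaction as drawn is `C[C:9](Cl)=[C:2]=O.CC(C)C=[C:1]=[O:7]>>CC(C)/C=[C:1]1\[C@:9](C)(Cl)[C:2](=O)[O:7]1`.

As drawn, from left to right, this step is a [2+2] cycloaddition of two ketenes to a 4-alkylidene beta-lactone (the diketene type).

The product as drawn holds a four-membered ring with one oxygen in it. C9-C1 and C2-O7 are the new bonds. C9-C2 drops to a single bond, and C1-O7 drops to a single bond. The methyl group and the chlorine atom stay on C9. C2 keeps its own oxygen as a carbonyl group outside the ring, and C1 keeps its double bond to the carbon with the isopropyl group.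

What would one expect from these structures alone? The forecaster reasoned that the terminal carbon C9 would be the electron-rich end of its ketene. The forecaster reasoned that the central carbon C1 of the other ketene would be strongly electrophilic. C9 should therefore bond to C1 first, and charge should be pushed onto O7. C2 was expected to take on acylium-like character. Only then should O7 swing in and close onto C2. The forecaster concluded that the path would run in two stages, with the carbon-carbon bond forming first and the carbon-oxygen bond closing second. The saddle point was expected to sit centrally in overall bond progress. The forecaster reasoned that building the four-membered ring and rotating the two ketenes out of their complex should both add to the barrier.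

Now to the calculation. In what follows, barriers are counted from the complex of the two partners; unless something else is named they are given in electronic energy, in the gas phase, at B3LYP-D3(BJ)/def2-SVP. Throughout, the bond orders are of Wiberg's kind, in the IAO basis.

Which atoms are there to watch on the climb? The pairs that matter are C9 with C1 and C2 with O7. At 2% of the stretch of the path in which the bonds change the electronic energy at B3LYP-D3(BJ)/def2-SVP in the gas phase is 15.0 kcal/mol above the complex of the two partners, with C9-C1 at 2.44 Å (bond order 0.08), C2-O7 at 2.48 Å (0.03).

How high is the top of the climb? The calculation arrives at a barrier of 25.5 kcal/mol in electronic energy above the complex of the two partners at B3LYP-D3(BJ)/def2-SVP in the gas phase. Beside it stands a barrier of 26.6 kcal/mol in electronic energy above the complex of the two partners at ωB97M-V/def2-TZVP//B3LYP-D3(BJ)/def2-SVP in the gas phase. For the height of the pass, the blind forecast of 27.0 kcal/mol for the barrier in electronic energy above the complex of the two partners at B3LYP-D3(BJ)/def2-SVP in the gas phase was 1.5 kcal/mol too high, which counts as a hit.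

Where on the path does the transition state stand? The transition state lies at 32% of the stretch of the path in which the bonds change. The blind forecast that the transition state would be central does not hold: judged by how far the bond changes have come, the transition state is early.

Do the two new bonds change together, or one after the other? At the saddle point the two pairs can be compared directly: at the transition state, C9-C1 is further along than C2-O7. The midpoints of the two changes give the same question a second answer. C9-C1 reaches half of its change at 36% of the stretch of the path in which the bonds change, and C2-O7 reaches half of its change at 59% of that stretch. As to the sequence, the blind forecast that C9-C1 would change before C2-O7 along the path holds: along the path C2-O7 lags behind C9-C1.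

What shape does the path take as a whole? The forecast that the path would run in two stages does not hold: the path runs in one stage.

Beyond the transition state, the same two pairs of atoms remain the ones to read, now on the way down the energy profile. At 75% of the stretch of the path in which the bonds change the electronic energy at B3LYP-D3(BJ)/def2-SVP in the gas phase is 2.2 kcal/mol below the complex of the two partners, with C9-C1 at 1.57 Å (bond order 0.90), C2-O7 at 1.61 Å (0.74).

At 75% of that stretch the path is not yet at its end: the energy there lies 27.0 kcal/mol above the minimum at the product end of the path. The calculation gives a reaction energy of -29.2 kcal/mol in electronic energy between the minima at the two ends of the path at B3LYP-D3(BJ)/def2-SVP in the gas phase.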